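`F[c:5]1nc[cH:9][n:3][n:8]1.COc1cccc(C[C:4]#[CH:6])c1`

The bonds to be made are C5-C4 and C9-C6, and the bonds to be broken are C5-N8 and N3-C9, in the reaction as drawn: `F[c:5]1nc[cH:9][n:3][n:8]1.COc1cccc(C[C:4]#[CH:6])c1>>COc1cccc(C[c:4]2[c:5](F)nc[cH:9][cH:6]2)c1.[N:3]#[N:8]`. As drawn, from left to right, this step is a Diels-Alder reaction of a triazine or pyridazine with an alkyne in which dinitrogen leaves in the same kinetic step. From the saddle point the path followed at this level leads down to the aromatic ring and dinitrogen and passes the bicyclic adduct's geometry without stopping at a minimum. The triazine is a six-membered ring of three nitrogen atoms and three carbon atoms. In that ring N3 and N8 are bonded to each other, N8 is bonded to C5, and N3 is bonded to C9. C5 carries a fluorine atom and stands between N8 and the third ring nitrogen, which has no label. C9 carries a hydrogen atom. The other reactant is a terminal alkyne in which C4 and C6 share the triple bond. C6 carries a hydrogen atom and C4 carries a methylene group. That methylene group links the alkyne to a benzene ring, and a methoxy group stands meta to the methylene group on this ring. One product is a pyridine. Its six-membered ring consists, in sequence, of C4, C5, the unlabelled nitrogen, an unlabelled carbon, C9 and C6, and C6 closes the ring on C4. The fluorine-bearing C5 is bonded to the ring nitrogen and to C4, which carries the methoxybenzyl group. C4-C6 is a ring bond of this pyridine. The other product is dinitrogen, whose two atoms are N3 and N8, joined by a triple bond as drawn. The two levels differ in how the energy is computed, not in the structures: the geometries are those of B3LYP-D3(BJ)/def2-SVP; reaction energies are differences between the separate, relaxed molecules of the two sides; the energies are electronic, in the gas phase. The reaction energy of this step is -101.6 kcal/mol at B3LYP-D3(BJ)/def2-SVP, -102.3 kcal/mol at ωB97M-V/def2-TZVP: the reaction energy shifts by -0.7 kcal/mol. For this class (296 counted steps), the median shift is -1.8 kcal/mol, with eight of ten between -2.9 kcal/mol and -1.0 kcal/mol; this step, one of those counted, lies over that span. Given a further step of the class, its reaction energy at B3LYP-D3(BJ)/def2-SVP less 1.8 kcal/mol stands for the one at ωB97M-V/def2-TZVP, with a margin of 1.1 kcal/mol, as far as that span reaches from the median; the margin tells how well the one level can stand in for the other in this class, not how accurate either is; in this class the margin exceeds half of the median shift (1.1 kcal/mol against 1.8 kcal/mol): eight of ten counted steps shift the same way, by anything from -2.9 kcal/mol to -1.0 kcal/mol, so the rule gives the direction rather than the size. Applied to this step, the rule turns -101.6 kcal/mol into -103.4 kcal/mol (less 1.8 kcal/mol), against -102.3 kcal/mol at ωB97M-V/def2-TZVP; the difference, 1.1 kcal/mol, is inside the margin; if the 1.8 kcal/mol is left out, the gap comes to 0.7 kcal/mol, which is less: this step fares better without the rule; since the margin is the span's longer side, a step beyond the end nearer the median can still lie inside it.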